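We put the step on the board: `Fc1c(OCC)cc(cc1)/C=C/C(=O)c1ccc2c(C=CC(C)(C)O2)[c:5]1[O-:1].C=C[CH2:8][Br:2]>>O(CC)c1c(ccc(c1)/C=C/C(=O)c1ccc2OC(C=Cc2[c:5]1[O:1][CH2:8]C=C)(C)C)F.[Br-:2]`. O1 bears the negative charge and sits on C5, a ring carbon bonded to the ring carbon that carries the ketone carbonyl and to the ring-fusion carbon that carries the carbon-carbon double bond of the oxygen-containing ring. C8 is a methylene carbon bonded to Br2 and to a vinyl group. In the product O1-C8 is a new bond, C8-Br2 is lost, and bromide stands alone as the anion.

In kind, the step is an SN2 attack on an alkyl halide by an aryloxide.

Two questions are open. How high is the barrier of this step, and how many correct numbers can we quote for one and the same saddle point?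

Now for the energies: barriers count from the separated molecules, in gas-phase electronic energy, save where noted. The origin of both geometries and energies is OrbMol v2, a neural network potential. The saddle point carries a 5.9 kcal/mol barrier above the separated molecules, in electronic energy. The path was followed from one initial conformer.

Next we turn to free energy. Low modes after Grimme means that each vibration's entropy lies between that of a harmonic oscillator and that of a free rotor, the softer the vibration the closer to the rotor, while zero-point energy and enthalpy stay harmonic. The barrier from the separated molecules rises by 14.6 kcal/mol as free energy (low modes after Grimme, 1 atm and 298 K) is used instead of electronic energy. We write that down as a 20.5 kcal/mol barrier above the separate molecules, in free energy.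

Where do we begin the count? Two partners offer us the isolated molecules or the minimum that they form with each other. The electronic barrier is 12.8 kcal/mol higher from the two partners' complex than from the isolated molecules. Beside our opening number we write an 18.7 kcal/mol barrier above the complex of the two partners, in electronic energy. Beside the free-energy number goes a 19.1 kcal/mol barrier above the complex of the two partners, in free energy. The potential stands in for ωB97M-V with def2-TZVPD.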